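All four paths begin from the same ether, `[CH2:4]=[CH:1][CH2:3][O:11][c:9]1[cH:13][cH:8][cH:10][cH:7][c:12]1OC`, and all four move the same allyl group. O11-C3 breaks and the group leaves oxygen at C3. At its other end, C4 forms a new carbon-carbon bond to the ring. In the same step C9-O11 rises to a double bond, C3-C1 rises to a double bond and C1-C4 drops to a single bond. The benzene ring comes out as a six-membered ring ketone with two carbon-carbon double bonds in it.

The fork lies at the ring carbons beside C9. One of them, C13, carries a hydrogen. The other, C12, carries the methoxy group. Paths 1 and 2 form C13-C4: `COc1c[cH:10][cH:8][cH:13][c:9]1[O:11][CH2:3][CH:1]=[CH2:4]>>COC1=C[CH:10]=[CH:8][C@H:13]([CH2:4][CH:1]=[CH2:3])[C:9]1=[O:11]`. Their products, `[CH2:3]=[CH:1][CH2:4][C@H:13]1[CH:8]=[CH:10]C=C(OC)[C:9]1=[O:11]` and `[CH2:3]=[CH:1][CH2:4][C@@H:13]1[CH:8]=[CH:10]C=C(OC)[C:9]1=[O:11]`, are drawn with opposite hand at C13. These are mirror images, and since the ether is achiral, each path gives both. Paths 3 and 4 form C12-C4: `CO[c:12]1[c:9]([O:11][CH2:3][CH:1]=[CH2:4])[cH:13][cH:8][cH:10][cH:7]1>>CO[C@@:12]1([CH2:4][CH:1]=[CH2:3])[C:9](=[O:11])[CH:13]=[CH:8][CH:10]=[CH:7]1`. Both give `C=CC[C@@]1(OC)C=CC=CC1=O`, with the methoxy group and the allyl group on one carbon. Within each pair the bonds are the same and the name differs: path 1 and path 3 run through a chair transition state, path 2 and path 4 through a boat.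

Does the new bond go to the carbon with the hydrogen or to the carbon with the methoxy group? Does chair or boat make a difference at either carbon, and how large? What do the breaking and forming bonds look like at each transition state?

One note for reading progress: the bond orders are of Wiberg's kind, in the IAO basis, at B3LYP-D3(BJ)/def2-SVP. Start with path 3, the chair at C12. The optimised structure has lengths of 2.25 Å for C12-C4 and 2.31 Å for O11-C3 at the transition state of path 3, and the two forming and breaking bonds have made 57% of their change in bond order on average. Path 1, the chair at C13, comes next, with lengths of 2.23 Å for C13-C4 and 2.14 Å for O11-C3 at the transition state of path 1; the two forming and breaking bonds have made 54% of their change in bond order on average. In the boat at C13, path 2, the calculation finds lengths of 2.31 Å for C13-C4 and 2.22 Å for O11-C3 at the transition state of path 2, and the two forming and breaking bonds have made 53% of their change in bond order on average. Path 4, the boat at C12, has lengths of 2.26 Å for C12-C4 and 2.37 Å for O11-C3 at the transition state of path 4, and the two forming and breaking bonds have made 58% of their change in bond order on average. Across the set, the transition state is central in all four paths.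

With the geometries in hand, the heights of the four passes come next. What follows is electronic energy at ωB97M-V/def2-TZVP on geometries from B3LYP-D3(BJ)/def2-SVP in the gas phase wherever nothing else is named, with each barrier counted from the reactant at its lowest located minimum. For the four transition states, in rising order of the barrier in electronic energy above the reactant at its lowest located minimum at ωB97M-V/def2-TZVP//B3LYP-D3(BJ)/def2-SVP in the gas phase: path 1, 38.0 kcal/mol; path 3, 40.9 kcal/mol; path 4, 43.5 kcal/mol; path 2, 45.0 kcal/mol. Between the two chairs, path 1 is favoured over path 3, of the paths computed, and the barrier in electronic energy above the reactant at its lowest located minimum at ωB97M-V/def2-TZVP//B3LYP-D3(BJ)/def2-SVP in the gas phase of path 3 lies 2.9 kcal/mol above that of path 1.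

Back to the geometries. Does the O11-C3 distance at the transition state go along with the barrier? Among the four paths, in four of the six pairs that differ in both, the lower barrier in electronic energy above the reactant at its lowest located minimum at ωB97M-V/def2-TZVP//B3LYP-D3(BJ)/def2-SVP in the gas phase goes with the shorter O11-C3 distance at the transition state, in the other two with the longer: the two do not go one way together. Next, the balance between the two changing bonds at each transition state. Which one has moved on further? At the transition state of path 1, O11-C3 is further along than C13-C4, and O11-C3 is further along than C13-C4 at the transition state of path 2. On the C12 side, at the transition state of path 3, O11-C3 is further along than C12-C4, and O11-C3 is further along than C12-C4 at the transition state of path 4. How evenly do the two bonds change? In rising order of the synchronicity at the transition state: path 2, 0.61, and path 4, 0.61, and path 3, 0.62, about the same; path 1, 0.70.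

Then come the two sides of each reaction, the ether against each product. In rising order of the reaction energy in electronic energy between the separate, relaxed molecules of the two sides at ωB97M-V/def2-TZVP//B3LYP-D3(BJ)/def2-SVP in the gas phase: path 1, 7.7 kcal/mol, and path 2, 7.7 kcal/mol, about the same; path 3, 11.0 kcal/mol, and path 4, 11.0 kcal/mol, about the same. Does the reaction energy go along with the barrier here? Among the four paths, in two of the four pairs that differ in both, the lower barrier in electronic energy above the reactant at its lowest located minimum at ωB97M-V/def2-TZVP//B3LYP-D3(BJ)/def2-SVP in the gas phase goes with the lower reaction energy between the separate, relaxed molecules of the two sides, in the other two with the higher: the two do not go one way together; in two further pairs the barrier differs though the reaction energy does not.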